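`C/[CH:2]=[CH:10]/[CH:6]=[CH:9]\[CH:8]=[CH:5]/[CH2:7]C(F)(F)F`

What has to be known first is what sits on the reacting atoms. C7 is a methylene carbon that carries a trifluoromethyl group and H7, and C2, at the far end of the triene, is an alkene carbon that carries a methyl group. The step as drawn is `C/[CH:2]=[CH:10]/[CH:6]=[CH:9]\[CH:8]=[CH:5]/[CH2:7]C(F)(F)F>>C[CH2:2]\[CH:10]=[CH:6]/[CH:9]=[CH:8]\[CH:5]=[CH:7]\C(F)(F)F`. The step drawn here, read from left to right, is a [1,7]-sigmatropic hydrogen shift.

The structures demand that H7-C7 breaks and H7-C2 forms. C7-C5, C8-C9 and C6-C10 rise to double bonds, while C5-C8, C9-C6 and C10-C2 drop to single bonds.

What might set the height of the climb? From the structures one would expect the two cis double bonds to let the chain curl into a helix, and that helix should bring C7 and C2 close enough for a single transfer. The forecaster reasoned that the trifluoromethyl group should weaken and polarize the breaking bond a little. It judged that this should neither raise the barrier nor lower it greatly.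

And the two ends of the step? The forecaster reasoned that conjugation and the cis double bonds should roughly cancel. The forecaster argued that a trifluoromethyl group on an alkene carbon should stabilize less than an alkyl group does, and that the ethyl end should compensate only in part. The step was therefore expected to run mildly uphill.

But which number is meant by "the barrier"? The convention needs fixing first: what follows is electronic energy at ωB97M-V/def2-TZVP on geometries from B3LYP-D3(BJ)/def2-SVP in the gas phase wherever nothing else is named, with each barrier counted from the reactant at its lowest located minimum. The calculation gives a 29.9 kcal/mol barrier in electronic energy above the reactant at its lowest located minimum at ωB97M-V/def2-TZVP//B3LYP-D3(BJ)/def2-SVP in the gas phase. The blind forecast of 22.0 kcal/mol for the barrier in electronic energy above the reactant at its lowest located minimum at ωB97M-V/def2-TZVP//B3LYP-D3(BJ)/def2-SVP in the gas phase lies 7.9 kcal/mol under the calculated value.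

Is bare electronic energy the quantity to quote? Vibration at its zero point brings a 27.1 kcal/mol barrier in electronic energy with zero-point energy above the reactant at its lowest located minimum at ωB97M-V/def2-TZVP//B3LYP-D3(BJ)/def2-SVP in the gas phase. The enthalpy of activation is the enthalpy of the saddle point minus that of the reactant, which adds thermal energy of motion to the electronic and zero-point terms. For this step the computed figure is a 26.4 kcal/mol barrier in enthalpy above the reactant at its lowest located minimum at ωB97M-V/def2-TZVP//B3LYP-D3(BJ)/def2-SVP in the gas phase.

Free energy comes next, where the harmonic treatment yields a 29.0 kcal/mol barrier in free energy (harmonic, 1 atm) above the reactant at its lowest located minimum at ωB97M-V/def2-TZVP//B3LYP-D3(BJ)/def2-SVP in the gas phase. Treating the low modes separately, at the other standard state, gives a 28.2 kcal/mol barrier in free energy (low modes after Grimme, 1 M) above the reactant at its lowest located minimum at ωB97M-V/def2-TZVP//B3LYP-D3(BJ)/def2-SVP in the gas phase.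

How much hangs on the level, with the geometries kept? Set side by side, on the geometries optimised at B3LYP-D3(BJ)/def2-SVP, the saddle point's and those of the minima on both sides, the barrier in electronic energy above the reactant at its lowest located minimum in the gas phase comes to 23.2 kcal/mol at B3LYP-D3(BJ)/def2-SVP, 27.5 kcal/mol at B3LYP/6-31G(d), 28.0 kcal/mol at M06-2X/6-311+G(d,p), 23.8 kcal/mol at PBE0-D3(BJ)/def2-TZVP and 29.9 kcal/mol at ωB97M-V/def2-TZVP.

What does a continuum medium do? Acetonitrile comes first: going from the gas phase to a conductor-like polarizable continuum model of acetonitrile at B3LYP-D3(BJ)/def2-SVP, in electronic energy, raises the barrier, counted from the reactant at its lowest located minimum, by 1.3 kcal/mol. Toluene comes next: going from the gas phase to a conductor-like polarizable continuum model of toluene at B3LYP-D3(BJ)/def2-SVP, in electronic energy, moves the barrier, counted from the reactant at its lowest located minimum, by 0.7 kcal/mol, which counts as about the same.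

Where does the step lead? The path closes with a reaction energy of 3.2 kcal/mol in electronic energy between the minima at the two ends of the path at ωB97M-V/def2-TZVP//B3LYP-D3(BJ)/def2-SVP in the gas phase. The blind forecast of 2.5 kcal/mol for the reaction energy in electronic energy between the separate, relaxed molecules of the two sides at ωB97M-V/def2-TZVP//B3LYP-D3(BJ)/def2-SVP in the gas phase lies 0.8 kcal/mol under the calculated value and counts as a hit.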